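Start with the bonds that have to change in `C[C:3](=O)[O:9][N-:7][C:5](=[O:4])[c:8]1c(F)c(F)c(F)c(F)c1F>>C[C:3](=O)[O-:9].Fc1c(F)c(F)[c:8]([N:7]=[C:5]=[O:4])c(F)c1F`: C8-N7 forms, C8-C5 breaks and N7-O9 breaks. What does that mean for the atoms? The ring carbon C8, with its five fluorine neighbours on the ring, leaves C5 and ends up on N7. C5-N7 rises to a double bond. O9 departs with the acetyl group and now bears the formal negative charge that stood on N7 in the drawing.

The step drawn here, read from left to right, is a Lossen rearrangement of an O-acyl hydroxamate anion to an isocyanate and a carboxylate ion.

Now the open questions. How high is the saddle point of this step? When you say "the barrier", which number do you mean, which kind of energy, counted from where? And where does the step lead?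

You need a convention before any number can be read. Energies are given in electronic energy at ωB97M-V/def2-TZVP//B3LYP-D3(BJ)/ma-def2-SVP (with p functions on hydrogen) in a conductor-like polarizable continuum model of water, unless something else is named, and a barrier is counted from the reactant at its lowest located minimum; the geometries were optimised in that medium too. On that footing, the saddle point stands at a 32.9 kcal/mol barrier in electronic energy above the reactant at its lowest located minimum at ωB97M-V/def2-TZVP//B3LYP-D3(BJ)/ma-def2-SVP (with p functions on hydrogen) in a conductor-like polarizable continuum model of water.

Is that the barrier? It is one of several correct answers, so let us walk through the kinds of energy. Take in the zero-point energy, and the same saddle point has a 30.2 kcal/mol barrier in electronic energy with zero-point energy above the reactant at its lowest located minimum at ωB97M-V/def2-TZVP//B3LYP-D3(BJ)/ma-def2-SVP (with p functions on hydrogen) in a conductor-like polarizable continuum model of water. What does enthalpy give you? You now have a 30.8 kcal/mol barrier in enthalpy above the reactant at its lowest located minimum at ωB97M-V/def2-TZVP//B3LYP-D3(BJ)/ma-def2-SVP (with p functions on hydrogen) in a conductor-like polarizable continuum model of water. And free energy? Here the calculation finds a 29.0 kcal/mol barrier in free energy (harmonic, 1 atm) above the reactant at its lowest located minimum at ωB97M-V/def2-TZVP//B3LYP-D3(BJ)/ma-def2-SVP (with p functions on hydrogen) in a conductor-like polarizable continuum model of water.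

The soft vibrations get a treatment of their own. The treatment of low modes after Grimme gives each vibration an entropy between that of a harmonic oscillator and that of a free rotor, the closer to the rotor the softer the vibration, while zero-point energy and enthalpy stay harmonic. With it, you arrive at a 29.4 kcal/mol barrier in free energy (low modes after Grimme, 1 atm) above the reactant at its lowest located minimum at ωB97M-V/def2-TZVP//B3LYP-D3(BJ)/ma-def2-SVP (with p functions on hydrogen) in a conductor-like polarizable continuum model of water.

What about the standard state? The harmonic treatment then comes with a 29.0 kcal/mol barrier in free energy (harmonic, 1 M) above the reactant at its lowest located minimum at ωB97M-V/def2-TZVP//B3LYP-D3(BJ)/ma-def2-SVP (with p functions on hydrogen) in a conductor-like polarizable continuum model of water. The treatment after Grimme comes with a 29.4 kcal/mol barrier in free energy (low modes after Grimme, 1 M) above the reactant at its lowest located minimum at ωB97M-V/def2-TZVP//B3LYP-D3(BJ)/ma-def2-SVP (with p functions on hydrogen) in a conductor-like polarizable continuum model of water.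

Next, the starting point of the count. What do you get if you take the end of the path itself as your zero? You get a 32.8 kcal/mol barrier in electronic energy above the minimum at the reactant end of the path at ωB97M-V/def2-TZVP//B3LYP-D3(BJ)/ma-def2-SVP (with p functions on hydrogen) in a conductor-like polarizable continuum model of water.

Where, then, does the step lead? The step has a -31.9 kcal/mol reaction energy in electronic energy between the minima at the two ends of the path at B3LYP-D3(BJ)/ma-def2-SVP (with p functions on hydrogen) in a conductor-like polarizable continuum model of water. It also has a -26.5 kcal/mol reaction energy in electronic energy between the minima at the two ends of the path at ωB97M-V/def2-TZVP//B3LYP-D3(BJ)/ma-def2-SVP (with p functions on hydrogen) in a conductor-like polarizable continuum model of water.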